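The drawn structure `N[C:4](=O)[CH:5]1[CH2:2][CH2:1][N:6]([C:7](c2ccc3cccccc2-3)=[O:9])[CH2:3][CH2:8]1` is a piperidine carboxamide with an azulene carbonyl group on its ring nitrogen. Walking in from the azulene end, the fused pair of rings carries C7 on a carbon beside a fusion atom. C7 bears O9 as its carbonyl oxygen and is bonded to N6, the ring nitrogen. From N6 the piperidine runs through C1 and C2 on one side and through C3 and C8 on the other, and the two branches meet at C5. C5 carries C4, the carbon of the primary amide, at the far end of the ring from N6. Apart from C5 and N6, each ring atom bears hydrogens alone. The step is a piperidine ring moving out of its chair. All the atoms of the moving part, C8-C3-N6-C1-C2-C5, belong to the ring, and the azulene carbonyl group and the primary amide ride on it at opposite positions. The origin of the structures and energies is OrbMol v2 (a neural network potential). The drawing leaves the shape open. Which chair does the ring start from, and where does C4 sit on C5? What form does the ring reach? How deep is the pucker at each point, and how far does the amide unit at N6 tilt about N6-C7? What energies separate the start, the saddle point and the end? The chair is the one in which C4 on C5 is equatorial. A chair stands at the start and a boat-like form at the end. In the chair the ring's puckering amplitude is 0.56 Å, at the saddle point 0.59 Å, in the boat-like form 0.75 Å. The potential mimics ωB97M-V/def2-TZVPD. The tilt about N6-C7, counted from flat, is about 10° at the saddle point. Energies are gas-phase electronic energy, measured from the starting minimum. The ring crosses an 8.3 kcal/mol barrier. One initial conformer stands behind the barrier. The end lies 4.5 kcal/mol above the start. The boat-like form has a return barrier of 3.8 kcal/mol. The step ends before the inverted chair, which was not calculated.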